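Notes to self, reading the drawing first: `F[C@@H:5]([CH2:6][CH:2]=[CH2:7])[C:8](c1ccccc1)=[CH2:9]>>F/[CH:5]=[C:8](\c1ccccc1)[CH2:9][CH2:7][CH:2]=[CH2:6]`. C5 carries the fluorine and one hydrogen. C8 is bonded to C5 and carries the phenyl group. C9 is the methylene end of the double bond on C8, and C7 is the methylene end of the double bond on C2. C6 is the methylene that ties C5 to C2. So the chain runs C9, C8, C5, C6, C2, C7, with a double bond at each end. As drawn, from left to right, this step is a Cope rearrangement. In the drawn change, C7-C9 forms and C6-C5 breaks. C7-C2 drops to a single bond, C8-C9 drops to a single bond, C2-C6 rises to a double bond and C5-C8 rises to a double bond. The fluorine stays on C5 and the phenyl group stays on C8.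

The forecaster judged that the step would pass through one cyclic transition state. It reasoned that the phenyl group on C8 would delocalize the partial radical character at the central carbons. It expected that help to pull C7-C9 ahead of C6-C5. The same help should keep the barrier down. The transition state should stand central on the path. The forecaster assumed one transition state between the two ends with no intermediate, so it expected a single stage.

Now the path. Unless the sentence names something else, read every energy as electronic energy at B3LYP-D3(BJ)/def2-SVP in the gas phase and every barrier as measured from the minimum at the reactant end of the path. For the bonds, bond orders are Wiberg bond orders in the IAO basis. Look at C7-C9 and C6-C5 here: once 50% of the stretch of the path in which the bonds change lies behind, the electronic energy at B3LYP-D3(BJ)/def2-SVP in the gas phase has come to 32.3 kcal/mol above the minimum at the reactant end of the path; C7-C9 measures 1.83 Å (bond order 0.64), C6-C5 measures 1.78 Å (0.68).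

Where does the transition state lie? The transition state comes at 51% of the stretch of the path in which the bonds change. How high is that saddle point? The calculation gives a barrier of 39.4 kcal/mol at ωB97M-V/def2-TZVP//B3LYP-D3(BJ)/def2-SVP in the gas phase, in electronic energy, above the minimum at the reactant end of the path. Beside it stands a barrier of 32.4 kcal/mol at B3LYP-D3(BJ)/def2-SVP in the gas phase, in electronic energy, above the minimum at the reactant end of the path. The blind forecast of 29.0 kcal/mol for the barrier in electronic energy above the minimum at the reactant end of the path at B3LYP-D3(BJ)/def2-SVP in the gas phase was 3.4 kcal/mol too low.

As for where the saddle point stands in bond order, the blind forecast that the transition state would be central holds: at the transition state the two forming and breaking bonds stand, on average, at 50% of their change in bond order; under 40% counts as early and over 60% as late, so it is central; the per cent of the stretch measures something else, the place on the way.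

Do C7-C9 and C6-C5 change together or one after the other? The blind forecast that C7-C9 would change before C6-C5 along the path holds: along the path C7-C9 changes before C6-C5. C7-C9 reaches half of its change at 42% of the stretch of the path in which the bonds change, and C6-C5 reaches half of its change at 60% of that stretch. At the transition state, C6-C5 is less advanced than C7-C9.

And the overall course? The blind forecast that the path would run in one stage holds: along the path the bonds change in one stage.

Back to C7-C9 and C6-C5. Once 77% of the stretch of the path in which the bonds change lies behind, the electronic energy at B3LYP-D3(BJ)/def2-SVP in the gas phase has come to 23.0 kcal/mol above the minimum at the reactant end of the path; C7-C9 measures 1.63 Å (bond order 0.89), C6-C5 measures 2.17 Å (0.21). At 77% of that stretch the path is not yet at its end: the energy there lies 22.0 kcal/mol above the minimum at the product end of the path. The step comes with a 1.0 kcal/mol reaction energy at B3LYP-D3(BJ)/def2-SVP in the gas phase, in electronic energy, between the minima at the two ends of the path.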